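`[H]/N=[C:6]([C:1](C)=O)/[CH:4]=[CH:8]\[CH3:7]`

Start at C6 and read off what it carries: a double bond to an imine nitrogen that bears one hydrogen, an acetyl group attached through its carbonyl carbon C1, and the alkene carbon C4. Walk on from C4 across the carbon-carbon double bond and you reach C8, which carries the methyl carbon C7, and among the hydrogens on C7 you will find the one that moves, called H7 here. Now you can read the reaction as drawn: `[H]/N=[C:6]([C:1](C)=O)/[CH:4]=[CH:8]\[CH3:7]>>C[CH:1]=O.N=[C:6]=[CH:4][CH:8]=[CH2:7]`. What is called its class here: steps of two public data sets, computed anew, whose bonds form, break and change in order between the same elements and in the same pattern as this one's.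

What happens to these atoms? Take the hydrogen. C7-H7 breaks, H7 passes across to C1, and C1-H7 forms. What else changes at C1? C1-C6 breaks, and the acetyl carbon parts from the chain. C1 keeps its methyl group and its oxygen and now bears the former H7 as well, and you have acetaldehyde in front of you.

Now look along the remaining chain of four carbons, where the drawn double bond changes its place. C7-C8 rises to a double bond, and C7 is now a terminal methylene. C4-C8 drops to a single bond. C6-C4 rises to a double bond, and C6 now bears two double bonds, one to nitrogen and one to C4. The second product is therefore a ketenimine with a vinyl group on C4, and its nitrogen still bears its hydrogen.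

Which atoms make up the reacting core? At the saddle point, C1, C6, C4, C8, C7 and H7 form a ring of six atoms.

Electronic energies in the gas phase, barriers from the minimum at the reactant end of the path; both levels on geometries from B3LYP-D3(BJ)/def2-SVP. Between M06-2X/def2-TZVP and ωB97M-V/def2-TZVP this step's barrier moves by +1.7 kcal/mol: from 64.2 kcal/mol to 65.9 kcal/mol. Of its class 30 steps are computed alike: for them that move has a median of +1.0 kcal/mol, and eight of ten lie between +0.4 kcal/mol and +1.8 kcal/mol: this step lies inside that span. The barrier at M06-2X/def2-TZVP with the class's median added came within 0.8 kcal/mol of the barrier at ωB97M-V/def2-TZVP in eight of ten or more of these steps: allow for as much on a next step of the class. On this step itself 64.2 kcal/mol with the median added gives 65.2 kcal/mol, 0.7 kcal/mol from the 65.9 kcal/mol at ωB97M-V/def2-TZVP: within that allowance; without the median added the miss is 1.7 kcal/mol; this step is one of the 30 steps counted.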